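The groups on and next to the reacting atoms can be read straight off the drawing: `CO[C:4]1=[C:1](C(F)(F)F)[CH2:5][O:9][C:8](=O)[CH2:6]1>>CO[C:4]([C:1](C(F)(F)F)=[CH2:5])=[CH2:6].O=[C:8]=[O:9]`. The step drawn here, read from left to right, is a retro-hetero-Diels-Alder loss of carbon dioxide from a 3,6-dihydro-2-pyranone to a diene. The starting material, `CO[C:4]1=[C:1](C(F)(F)F)[CH2:5][O:9][C:8](=O)[CH2:6]1`, is a six-membered ring of five carbons and one oxygen, O9. C4 carries a methoxy group, C1 carries a trifluoromethyl group, and these two carbons share the ring double bond. C5 is a methylene carbon between C1 and O9. C6 is a methylene carbon between C4 and the carbonyl carbon C8, and C8 holds O9 and a carbonyl oxygen. C6-C8 breaks. C5-O9 breaks. C8 leaves with both of its oxygens as `O=[C:8]=[O:9]`. O9-C8 rises to a double bond. C4-C1 drops to a single bond. C6-C4 rises to a double bond. C1-C5 rises to a double bond. The four carbons C6, C4, C1 and C5 make up the diene `[CH2:6]=[C:4](OC)[C:1](=[CH2:5])C(F)(F)F`, with one methylene end at C6 and the other at C5. Barriers are heights above the reactant at its lowest located minimum; a solvent model enters by single points alone, on the geometries optimised in the gas phase; one level serves throughout, B3LYP-D3(BJ)/def2-SVP, and the energies are electronic. For this step a barrier of 30.4 kcal/mol in the gas phase stands beside one of 27.6 kcal/mol in a conductor-like polarizable continuum model of acetonitrile, a shift of -2.8 kcal/mol with the change of medium. Taking the 493 counted steps of the class together, the barrier shifts by a median of -2.4 kcal/mol, in eight of ten steps by -4.2 kcal/mol to -0.8 kcal/mol; this step belongs to those counted and lies within that span. If a further step of this class is in question, its barrier in the gas phase less 2.4 kcal/mol stands for the one in the conductor-like model of acetonitrile, plus or minus 1.8 kcal/mol (so far does the span reach from its median); the margin is as wide as the shift scatters in the class and says nothing of a model's accuracy; at 1.8 kcal/mol the margin is over half of the median's 2.4 kcal/mol: the rule says which way the barrier shifts rather than how far. Carried out on this step, the rule gives 30.4 kcal/mol less 2.4 kcal/mol, that is 28.0 kcal/mol, and the calculation in the conductor-like model of acetonitrile has 27.6 kcal/mol; the gap, 0.4 kcal/mol, lies inside the margin; had nothing been taken off, 2.8 kcal/mol would lie between the two.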